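`CC[N:2]=[N+:1]=[N-:8].Clc1cccc([C:9]#[CH:7])c1>>CC[n:2]1[n:1][n:8][c:9](-c2cccc(Cl)c2)[cH:7]1`

`CC[N:2]=[N+:1]=[N-:8].c1coc([C:9]#[CH:7])n1>>CC[n:2]1[n:1][n:8][c:9](-c2ncco2)[cH:7]1`

Read from left to right, both reactions drawn here are of one class: each is a 1,3-dipolar cycloaddition of an azide to an alkyne.

Both reactions start from the same azide, ethyl azide, and in both the alkyne has a hydrogen on its end carbon, C7. In the azide the ethyl group sits on N2, N1 is the middle nitrogen and N8 is the end nitrogen. The alkyne's two carbons, C7 and C9, are joined by a triple bond. Two bonds form in each reaction: N2-C7 and N8-C9. No bond is drawn as breaking. The five atoms N2, N1, N8, C9 and C7 close into a ring.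

The one thing changed is the group on C9. That carbon takes on the new bond to N8, so the group sits directly on a reacting atom. The 3-chlorophenyl member carries a benzene ring there, bound through one ring carbon, with a chlorine atom meta to that link and further off from the reacting atoms. The oxazol-2-yl member carries a five-membered ring holding one oxygen and one nitrogen, bound through the carbon between those two atoms. Each product is a triazole with the ethyl group on N2, a hydrogen on C7 and the member's own group on C9.

Every barrier below is an electronic energy in the gas phase; for either member a barrier is the height above the separated molecules; gaps of 1.0 kcal/mol or less are left uncalled; no structure is optimised anew for either level: the geometries are those of B3LYP-D3(BJ)/def2-SVP.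

At M06-2X/def2-TZVP the barrier is 22.1 kcal/mol for the 3-chlorophenyl member and 20.4 kcal/mol for the oxazol-2-yl member: the two lie 1.7 kcal/mol apart, and the oxazol-2-yl member has the lower barrier.

For the 3-chlorophenyl member the barrier at ωB97M-V/def2-TZVP is 19.7 kcal/mol, for the oxazol-2-yl member it is 18.2 kcal/mol; the gap is 1.5 kcal/mol, and the lower barrier is the oxazol-2-yl member's.

From M06-2X/def2-TZVP to ωB97M-V/def2-TZVP the 3-chlorophenyl member's barrier moves by -2.4 kcal/mol and the oxazol-2-yl member's by -2.2 kcal/mol; the gap between the two, counted as the oxazol-2-yl member's barrier less the 3-chlorophenyl member's, changes from -1.7 kcal/mol to -1.5 kcal/mol, by 0.2 kcal/mol.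

Over 420 counted pairs, made of 327 reactions of this class, a barrier's move has a median size of 2.6 kcal/mol, a gap's move one of 0.1 kcal/mol, and eight of ten gaps move by no more than 0.3 kcal/mol; the order that is called at M06-2X/def2-TZVP, in 229 pairs, stands at ωB97M-V/def2-TZVP in 217, is turned round in none and is too close to call in 12; the count holds this pair too.

Turning to a further pair of the class, what the gap is at M06-2X/def2-TZVP serves as the estimate at ωB97M-V/def2-TZVP, and 0.3 kcal/mol is what eight of ten keep within; a barrier by itself moves by 2.6 kcal/mol in the median, at least twice as far as a gap (0.1 kcal/mol); how true either level is lies outside these numbers.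

Worked on this pair: a move of 0.2 kcal/mol, within the 0.3 kcal/mol that eight of ten keep; and the order stands: the lower barrier is the oxazol-2-yl member's at M06-2X/def2-TZVP and at ωB97M-V/def2-TZVP.

How often such an estimate holds was counted on some computed cases of the class; for further cases it may hold less often.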